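`O=[S@@:5]1[CH2:6][C:7](c2ccc(Br)cc2)=[CH:2][CH2:1][O:8]1`

The bonds to settle are C6-S5 and C1-O8, which have to break, and C6-C7, C2-C1, O8-S5 and C7-C2, which change order, in this reaction: `O=[S@@:5]1[CH2:6][C:7](c2ccc(Br)cc2)=[CH:2][CH2:1][O:8]1>>O=[S:5]=[O:8].Brc1ccc([C:7](=[CH2:6])[CH:2]=[CH2:1])cc1`. As drawn, from left to right, this step is a retro-hetero-Diels-Alder loss of sulfur dioxide from a sultine to a diene.

What are you looking at on the left? One molecule, `O=[S@@:5]1[CH2:6][C:7](c2ccc(Br)cc2)=[CH:2][CH2:1][O:8]1`, with a six-membered ring of S5, C6, C7, C2, C1 and O8. Go round it with me. S5 carries an oxygen outside the ring, joined to it by a double bond, and it is a stereocentre as drawn; its ring neighbours are C6 and O8. C6 is a methylene group between S5 and C7. C7 carries the aryl group, a phenyl ring with bromine at the position opposite C7, and it is joined to C2 by the one carbon-carbon double bond of the six-membered ring. C2 bears one hydrogen. C1 is a second methylene group, between C2 and O8, and O8 closes the ring back to S5.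

What has to happen to that ring? C6-S5 breaks and C1-O8 breaks, two bonds in the same step, and the ring opens into two molecules. No atoms that were apart become bonded. And the other ring bonds? C6-C7 rises to a double bond, C2-C1 rises to a double bond, O8-S5 rises to a double bond, and C7-C2 drops to a single bond. What about the aryl group? Its ring and its bromine are drawn unchanged on both sides.

On the right you have `O=S=O`, where sulfur now bears two double-bonded oxygens and no carbon, and `[CH2:1]=[CH:2][C:7](=[CH2:6])c1ccc(Br)cc1`, where C6 and C1 are methylene ends and C7 bears the aryl group.

Counted from the reactant at its lowest located minimum: electronic energies, gas phase, geometries from B3LYP-D3(BJ)/def2-SVP throughout. This step's numbers are for its exo transition state, which lies above the endo one. -4.9 kcal/mol: by so much this step's barrier moves from B3LYP-D3(BJ)/def2-SVP, 20.7 kcal/mol, to B3LYP-D3(BJ)/def2-TZVP, 15.8 kcal/mol. Of its class 82 steps are computed alike: for them that move has a median of -4.6 kcal/mol, and eight of ten lie between -5.3 kcal/mol and -3.2 kcal/mol: this step lies inside that span. The barrier at B3LYP-D3(BJ)/def2-SVP with the class's median added came within 1.4 kcal/mol of the barrier at B3LYP-D3(BJ)/def2-TZVP in eight of ten or more of these steps: allow for as much on a next step of the class. This step's own sum, 16.1 kcal/mol, misses its barrier at B3LYP-D3(BJ)/def2-TZVP by 0.3 kcal/mol: within the allowance; without the median added the miss is 4.9 kcal/mol; this step is one of the 82 steps counted.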